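Question: follow the ring closure between `[CH2-]/[N+](C)=C\C(C)=O` and `CC#CBr` along its path, and say where the transition state lies and in which order the new bonds are made.

Answer. Start from the structures as drawn, with labels `C/[N+:9]([CH2-:4])=[CH:8]/[C:2](C)=[O:7]` and `C[C:3]#[C:5]Br`. In the ylide, N9 carries a formal positive charge and a methyl group. On one side of N9 stands the methylene carbon C4, drawn with a formal negative charge and bearing nothing but hydrogen. On the other side stands C8, drawn with a double bond to N9 and bonded to the acetyl carbon C2, whose oxygen is O7. In the alkyne, C3 bears a methyl group and C5 bears bromine. The product `CC(=O)[C@@H]1C(C)=C(Br)CN1C` is a five-membered ring made of one nitrogen and four carbons.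

Two bonds form. C8-C3 is a new bond between the acetyl-bearing carbon and the methyl-bearing alkyne carbon. C4-C5 is a new bond between the methylene carbon and the bromine-bearing alkyne carbon. The triple bond C3-C5 drops to a double bond inside the ring, and the double bond N9-C8 drops to a single bond. At the transition state the acetyl carbonyl group is s-cis to the N9-C8 bond.

Three things are open. How high is the barrier? Where on the path does the transition state lie? Do the two new bonds change together or one after the other?

Two conventions are needed for what comes next: bond orders are Wiberg bond orders in the IAO basis and charges are IAO charges; and unless something else is named, an energy here is an electronic energy at B3LYP-D3(BJ)/def2-SVP in the gas phase, and a barrier is counted from the complex of the two partners.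

Begin at the reactant end and look at the two carbon-carbon gaps that have to close. In the calculation, at 1% of the stretch of the path in which the bonds change the electronic energy at B3LYP-D3(BJ)/def2-SVP in the gas phase is 8.1 kcal/mol above the complex of the two partners, with C8-C3 at 2.89 Å (bond order 0.04), C4-C5 at 2.72 Å (0.06).

The next thing to look for is the top of the profile. The computed path places it as follows: the transition state lies at 25% of the stretch of the path in which the bonds change. For the height, the geometry's own level yields a barrier in electronic energy above the complex of the two partners at B3LYP-D3(BJ)/def2-SVP in the gas phase that comes to 11.7 kcal/mol. A single-point energy on the same geometries has a barrier in electronic energy above the complex of the two partners at ωB97M-V/def2-TZVP//B3LYP-D3(BJ)/def2-SVP in the gas phase that comes to 13.6 kcal/mol.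

Now the sequence of the two new bonds. Along the path C8-C3 lags behind C4-C5. Each bond has its own midpoint on the path: C4-C5 is half changed at 39% of the stretch of the path in which the bonds change, and C8-C3 is half changed at 64% of that stretch.

Finally, go to the product end and look at the same two distances and at the energy of the closed ring. There, at 97% of the stretch of the path in which the bonds change the electronic energy at B3LYP-D3(BJ)/def2-SVP in the gas phase is 43.1 kcal/mol below the complex of the two partners, with C8-C3 at 1.70 Å (bond order 0.86), C4-C5 at 1.53 Å (0.98).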